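The bonds to make and break are read off the drawn reaction by their labels: `COC(=O)[c:2]1[cH:4][cH:3]oc(=O)[cH:7]1.OC[C:9]#[CH:8]>>COC(=O)[C:2]1=[CH:4][C@@H:3]2OC(=O)[C@H:7]1[CH:8]=[C:9]2CO`. As drawn, from left to right, this step is a Diels-Alder reaction of a 2-pyrone with an alkyne.

C7-C8 and C3-C9 are the two new bonds, and no bond breaks as drawn. The pyrone `COC(=O)[c:2]1[cH:4][cH:3]oc(=O)[cH:7]1` is a six-membered lactone ring with a methyl ester on C2. Its ring runs from C2 through C4 to C3, then on through the ring oxygen and the lactone carbonyl carbon to C7, which is bonded to C2. Its partner `[CH:8]#[C:9]CO` is propargyl alcohol, a terminal alkyne: C8 is the end carbon with its hydrogen, and C9 carries the hydroxymethyl group. On the pyrone, C3 carries one hydrogen and the ring oxygen, while C7 carries one hydrogen and stands between the lactone carbonyl carbon and C2. The product `COC(=O)[C:2]1=[CH:4][C@@H:3]2OC(=O)[C@H:7]1[CH:8]=[C:9]2CO` is a bridged bicycle with C3 and C7 as its bridgeheads, and both are drawn as stereocentres. Three bridges of two atoms each join the two bridgehead carbons. One bridge is the alkene from the alkyne, one is the alkene that bears the ester, and one is the lactone link of oxygen and carbonyl carbon. C7-C2 and C4-C3 each drop to a single bond, and C2-C4 rises to a double bond. C8-C9 is triple in the alcohol and double in the product.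

The geometries come from B3LYP-D3(BJ)/def2-SVP and stay the same at both levels; all energies are electronic energies in the gas phase; a reaction energy is the difference between the separate, relaxed molecules of the two sides. For this step the calculation gives a reaction energy of -41.9 kcal/mol at B3LYP-D3(BJ)/def2-SVP and of -43.1 kcal/mol at ωB97M-V/def2-TZVP, a shift of -1.2 kcal/mol. In this class, with 389 steps counted, the shift has its median at -2.1 kcal/mol; -3.2 kcal/mol to -1.2 kcal/mol holds eight of ten; among those counted, this step lies at the upper end of that span. As to a further step of the class, its reaction energy at B3LYP-D3(BJ)/def2-SVP less 2.1 kcal/mol stands for the one at ωB97M-V/def2-TZVP, with a margin of 1.1 kcal/mol, that span's farthest reach from its median; that margin is on the change of level alone. Worked on this step, -41.9 kcal/mol less 2.1 kcal/mol makes -44.0 kcal/mol, where ωB97M-V/def2-TZVP gives -43.1 kcal/mol; 0.9 kcal/mol apart, inside the margin.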